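The forecaster had what we now have on the board: the structures, the bonds that change and the questions to answer. It had no number from any calculation. Let us write the step out and read it slowly.

`C([C@@:9]1([O:7][C:1](=[O:6])C)[CH2:5]N2CCC1CC2)#Cc1ccc(cc1)Oc1ccc(C(=O)NC2CCS(=O)(=O)CC2)cc1>>[C:1]([OH:6])(=[O:7])C.C1C2CCN(C1)[CH:5]=[C:9]2C#Cc1ccc(Oc2ccc(cc2)C(=O)NC2CCS(=O)(=O)CC2)cc1`

Read left to right, the step is a loss of acetic acid from an acetate.

We read the drawing together. C9 carries O7 of the acetate, and it also carries the alkyne with its aryl ring. C5 is the neighbouring cage carbon, and it is bonded to the cage nitrogen. O6-H5 forms, while O7-C9 and C5-H5 break. C9-C5 gains double-bond character. In the acetic acid on the right, the former H5 sits on O6, and O7 is the carbonyl oxygen.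

Now we follow the forecaster's thinking. The forecaster expected the break of O7-C9 to outrun the transfer of H5, with positive charge on C9 and negative charge on the acetate unit. The forecaster reasoned that the aryl alkyne should delocalise that positive charge, which should lower the barrier and keep O7-C9 long at the transition state. The forecaster argued that the cage nitrogen would withdraw electrons and destabilise the cation. The forecaster judged that its lone pair would be poorly aligned to help. That withdrawal should make H5 somewhat more acidic, so the forecaster expected a little more progress in the proton transfer. The forecaster thought the rigid cage would help by holding a hydrogen of C5 nearly eclipsed with O7. The forecaster reasoned that the cage would also stop C9 flattening freely, and it concluded that this would offset some of the propargylic benefit. The forecaster concluded with one estimate for the barrier and one each for the stretched O7-C9 and the extended C5-H5.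

We turn to the calculation, and the energies come first. For all of them, gas-phase free energy (Grimme's treatment of low modes, 298 K, 1 atm) is meant, counted from the reactant-side minimum. A neural network potential named OrbMol v2 gave both geometries and energies. The potential imitates ωB97M-V with def2-TZVPD. A small network trained on similar steps at the potential's target DFT level corrected the electronic energies.

How high is the step? The calculation finds a 39.6 kcal/mol barrier. The blind forecast of 39.0 kcal/mol for the barrier was 0.6 kcal/mol too low. For the overall step we have a reaction energy that comes to 3.4 kcal/mol between the path's two minima, where the products remain together as one complex. The barrier belongs to a single starting conformer.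

Now the bonds, one at a time. For what comes, the bond orders are Wiberg values, from GFN2-xTB.

We take the carbon-oxygen bond at the tertiary carbon. We write up O7-C9 at 1.45 Å at the reactant end and, beside it, O7-C9 at 2.18 Å in the transition state. The forecast of 2.15 Å for O7-C9 turned out 0.03 Å too short. On the same bond we have O7-C9 with a bond order of 0.19. Around the acetate carbon come C1-O6 with a bond order of 1.41 and C1-O7 with a bond order of 1.51. Between the two cage carbons we find C9-C5 with a bond order of 1.27.

Now the hydrogen that moves. On the oxygen side we note O6-H5 measuring 0.98 Å at the product end. Beside it stand O6-H5 at 1.38 Å at the saddle and O6-H5 with a bond order of 0.30. On the carbon side we note C5-H5 of length 1.09 Å at the reactant end. Beside it stand C5-H5 with a bond order of 0.52 in the transition state and C5-H5 at 1.27 Å at the saddle. The guess of 1.29 Å for C5-H5 came out 0.02 Å too long. The thermal terms stem from the uncorrected potential.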